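Student: How high is the barrier when the carboxyl group of `N=C=NCC(=O)O` moves from carbon to nitrogen while a ring closes, and how near could somebody come to it who has only the drawings?

Tutor: Let us begin with what the forecaster had in hand. It saw the two structures, `N=[C:2]=[N:3][CH2:8][C:1](=O)O` and `[H]/N=[C:2]1\[N:3]([C:1](=O)O)[CH2:8]1`, the list of bonds that change, and the method that was going to be used. It saw no energy, no distance and no bond order. Everything it said had to come from the drawings.

The drawings say this much. In the starting molecule the methylene carbon C8 carries the carboxyl carbon C1 and is also joined to N3, and N3 is joined to the cumulene carbon C2. In the product C8, C2 and N3 make up a three-membered ring, the terminal imine nitrogen stays outside that ring, and the carboxyl group now stands on N3. So C8-C2 forms, C1-N3 forms, and C8-C1 breaks. The four reacting atoms C1, C8, C2 and N3 form a ring of four atoms at the saddle point.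

Now the reasoning. The forecaster reasoned that both parts of the change would be costly. It argued that the carboxyl group has no leaving-group character, so that cutting it away from carbon would bring no stabilisation. It pictured the migrating carbon as bridging its old and its new partner at the saddle point. The small ring was expected to be a poor reward for this effort, and the cumulene was expected to give up stabilisation on bending. From all this the forecaster concluded that the product should lie above the starting molecule and that the barrier should be very high. The forecaster inferred from the climb that the saddle point should look like the product. The old bond to the carboxyl carbon was therefore expected to be much stretched there, and the new ring bond was expected to be largely made though still long.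

Then we turn to the calculation, geometry before energy. At the start, the optimised structure has C8-C1 at 1.52 Å at the reactant end of the path. The same bond is found as C8-C1 at 1.70 Å at the transition state. On this breaking bond, the forecast of 2.10 Å for C8-C1 is 0.40 Å longer than the calculated value. The ring-closing contact comes next, and the saddle point shows C8-C2 at 1.54 Å, against C8-C2 at 1.47 Å at the product end of the path. The blind forecast of 1.95 Å for C8-C2 at the transition state is 0.41 Å longer than the calculated value. The third bond, the one that takes up the carboxyl group, appears as C1-N3 at 1.70 Å.

For the energy we need a convention: what follows is electronic energy at B3LYP-D3(BJ)/def2-SVP in the gas phase wherever nothing else is named, with each barrier counted from the minimum at the reactant end of the path. Between the two minima the calculation gives a reaction energy of 21.8 kcal/mol in electronic energy between the minima at the two ends of the path at B3LYP-D3(BJ)/def2-SVP in the gas phase. The climb to the saddle point comes out as a barrier of 90.3 kcal/mol in electronic energy above the minimum at the reactant end of the path at B3LYP-D3(BJ)/def2-SVP in the gas phase. As to its height, the blind forecast of 72.0 kcal/mol for the barrier in electronic energy above the minimum at the reactant end of the path at B3LYP-D3(BJ)/def2-SVP in the gas phase lies 18.3 kcal/mol under the calculated value.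

What remains is how far each bond has come at the top, and for that one more convention: bond orders are Wiberg bond orders in the IAO basis and charges are IAO charges. For the ring bond, C8-C2 has made 80% of its change in bond order at the transition state. For the bond to nitrogen, C1-N3 has made 48% of its change in bond order, and for the bond that is given up, C8-C1 has made 39% of its change in bond order. Across them, on average the three forming and breaking bonds stand at 56% of their change in bond order. Concerning the place of the saddle point on the path, the blind forecast that the transition state would be late does not hold: this is a central transition state.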